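What is the difference in this step's barrier between two kinds of calculation, and what do I allow for on a next step of its class?

Start with what sits on the reacting atoms in `N#C[CH:3]=[CH2:2].FC(F)(F)[C:8](=[O:6])[O:1][OH:7]>>N#C[C@H:3]1[CH2:2][O:7]1.FC(F)(F)[C:8]([OH:6])=[O:1]`: C3 carries a cyano group and one hydrogen, C2 is a methylene end, and O7 is the outer oxygen of a peroxy unit, bonded to O1 and to H7.

As drawn, from left to right, this step is an epoxidation of an alkene by a peracid (the Prilezhaev reaction).

The two molecules on the left are acrylonitrile and trifluoroperacetic acid. In acrylonitrile, C2 and C3 are joined by a double bond, and the two alkene carbons carry different substituents: C3 has the nitrile carbon as a neighbour, while C2 has only hydrogens. In the peracid, C8 bears the trifluoromethyl group and the carbonyl oxygen O6, and it is singly bonded to O1. The chain runs from C8 through O1 and O7 to H7, and O6 bears no hydrogen as drawn.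

Now the changes. O7 is the atom handed over to the alkene. C2-O7 forms, C3-O7 forms, and C2-C3 drops to a single bond. On the peracid side, O7-O1 breaks and O7-H7 breaks. H7-O6 forms, so the hydrogen ends on the former carbonyl oxygen. C8-O6 drops to a single bond, and O1-C8 rises to a double bond. The alkene has thus become an epoxide, a three-membered ring of C2, C3 and O7 in which C3 still bears the cyano group. The peracid has become trifluoroacetic acid, with a hydroxyl group at O6 and a carbonyl group at O1.

Geometries from B3LYP-D3(BJ)/def2-SVP; on them electronic energies in the gas phase, barriers from the separated molecules. 14.0 kcal/mol at B3LYP-D3(BJ)/def2-SVP, 15.4 kcal/mol at B3LYP-D3(BJ)/def2-TZVP: this step's barrier moves by +1.4 kcal/mol between the two. Its class, 149 steps computed alike, has a median of +1.9 kcal/mol for that change, with eight of ten from +0.8 kcal/mol to +3.1 kcal/mol: this step lies inside that span. The barrier at B3LYP-D3(BJ)/def2-SVP with the class's median added came within 1.2 kcal/mol of the barrier at B3LYP-D3(BJ)/def2-TZVP in eight of ten or more of these steps: allow for as much on a next step of the class. For this step too the sum came within the allowance: 15.9 kcal/mol, 0.5 kcal/mol from its barrier at B3LYP-D3(BJ)/def2-TZVP.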